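I start from the drawing: `O=[N+]([O-])/[CH:4]=[CH:3]/[CH:2]=[CH2:6].c1cncc(C[CH:7]=[O:9])c1>>O=[N+]([O-])[C@@H:4]1[CH:3]=[CH:2][CH2:6][O:9][C@H:7]1Cc1cccnc1`. The forecaster thought the pairing of these two molecules would be poor. It reasoned that the nitro group would drain electrons from the chain and that the carbonyl group would be electron-poor as well.

The step drawn here, read from left to right, is a hetero-Diels-Alder reaction of a diene with a heterodienophile. Partner A is `[CH2:6]=[CH:2]/[CH:3]=[CH:4]/[N+](=O)[O-]`, which bears C2, C3, C4 and C6, and partner B is `[O:9]=[CH:7]Cc1cccnc1`, which bears C7 and O9.

I read the atoms next. C4 carries the nitro group. C6 is the methylene end of the chain. C7 is the aldehyde carbon and O9 is its oxygen. C7 also bears the methylene link to the pyridine ring. C4-C7 forms and C6-O9 forms, so a ring of six atoms closes: C4, C3, C2, C6, O9 and C7. C3-C2 rises to a double bond. C4-C3 drops to a single bond, C2-C6 drops to a single bond, and C7-O9 drops to a single bond. I commit to this reading before anything else.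

I go back to the forecaster. It reasoned that an uncatalyzed carbonyl partner would demand a great deal of thermal energy. It argued that bringing two molecules together would cost entropy as well. The forecaster concluded that both costs would land in the barrier. The forecaster pictured the nitro group polarizing the diene. It expected C6 to be the electrophilic end that would welcome the lone pair of O9. It expected C4 to turn nucleophilic only as the nitro group took up charge, and it expected C4 then to reach for C7. The forecaster concluded that C6-O9 would be the shorter bond at the transition state and that C4-C7 would be the longer one. The forecaster expected a central transition state with both bonds clearly partial.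

I leave those expectations there and open the calculation. The saddle point has a single imaginary frequency of 516i cm-1. The path runs in one stage. Of the stretching of the two forming bonds in the imaginary mode, C4-C7 makes up 50%.

How long are the new bonds at the saddle point? The optimised structure has C4-C7 at 2.15 Å at the transition state. The forecast of 2.35 Å for C4-C7 proved 0.20 Å too long. Then comes C6-O9 at 1.94 Å. The forecast of 1.98 Å for C6-O9 proved 0.04 Å too long, which counts as a hit. The finished bonds sit at C4-C7 at 1.55 Å at the product end of the path and C6-O9 at 1.41 Å.

Now I want to know how far the bonding has come. One convention goes with that question: the charges are IAO charges and the bond orders are of Wiberg's kind, in the IAO basis, at B3LYP-D3(BJ)/def2-SVP. The saddle point carries a C4-C7 bond order of 0.39 at the transition state and a C6-O9 bond order of 0.41. C4-C7 stands at 41% of its change in bond order, and C6-O9 stands at 42% of its change in bond order. On average the two forming bonds stand at 42% of their change in bond order. The blind forecast that the transition state would be central holds: the transition state is central. At the transition state, C6-O9 and C4-C7 are about equally far along, and the structure has a synchronicity of 0.98 at the transition state.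

I check the old bonds of the two molecules as well. Along the chain I find a C3-C2 bond order of 1.48 at the transition state, a C4-C3 bond order of 1.36 and a C2-C6 bond order of 1.39. The carbonyl group has a C7-O9 bond order of 1.45.

Which pair of orbitals lies nearest? In the calculation, the gap from the HOMO of partner B to the LUMO of partner A at B3LYP-D3(BJ)/def2-SVP, 4.0 eV, is smaller than the gap from the HOMO of partner A to the LUMO of partner B at B3LYP-D3(BJ)/def2-SVP, 6.5 eV.

Now the energies. Unless something else is named, an energy here is a free energy (low modes after Grimme, 1 atm) at PBE0-D3(BJ)/def2-TZVP on geometries from B3LYP-D3(BJ)/def2-SVP in the gas phase and a barrier is counted from the separated molecules. What does it cost to bend each partner into shape? The electronic distortion energy of partner B at B3LYP-D3(BJ)/def2-SVP in the gas phase, 11.0 kcal/mol, is smaller than that of partner A, 27.4 kcal/mol. I split the electronic climb next. The 27.4 kcal/mol of electronic energy to distort partner A, the 11.0 kcal/mol of electronic energy to distort partner B and the electronic interaction energy of -23.8 kcal/mol between them add up to the barrier of 14.6 kcal/mol in electronic energy above the separated molecules at B3LYP-D3(BJ)/def2-SVP in the gas phase.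

I look at the two ends of the step. Between them stands a reaction energy that comes to -9.0 kcal/mol between the separate, relaxed molecules of the two sides, in free energy (low modes after Grimme, 1 atm) at PBE0-D3(BJ)/def2-TZVP//B3LYP-D3(BJ)/def2-SVP in the gas phase.

How high is the climb in free energy? The calculation gives a barrier of 34.8 kcal/mol above the separated molecules, in free energy (low modes after Grimme, 1 atm) at PBE0-D3(BJ)/def2-TZVP//B3LYP-D3(BJ)/def2-SVP in the gas phase. The blind forecast of 32.0 kcal/mol for the barrier in free energy (low modes after Grimme, 1 atm) above the separated molecules at PBE0-D3(BJ)/def2-TZVP//B3LYP-D3(BJ)/def2-SVP in the gas phase proved 2.8 kcal/mol too low.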